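For the step `Fc1ccc([N:4]=[N+:5]=[N-:1])cc1.C[C:3]#[C:7]C(F)F>>C[c:3]1[n:1][n:5][n:4](-c2ccc(F)cc2)[c:7]1C(F)F`, which bonds change, what barrier does the calculation give, and what is to be allowed for on a next step of its class?

The step drawn here, read from left to right, is a 1,3-dipolar cycloaddition of an azide to an alkyne.

Two bonds have to form, N4-C7 and N1-C3, and no bond is drawn as breaking. The azide `[N-:1]=[N+:5]=[N:4]c1ccc(F)cc1` is a benzene ring with fluorine on one carbon and, on the carbon opposite, a chain of three nitrogens. N4 is the nitrogen attached to that ring, N5 is the middle nitrogen with a formal positive charge, and N1 is the terminal nitrogen with a formal negative charge. The alkyne `C[C:3]#[C:7]C(F)F` has its triple bond between C3 and C7; C3 carries a methyl group, and C7 carries a difluoromethyl group, a carbon with two fluorines and one hydrogen. C7-C3 stands as a triple bond in the alkyne and N5-N1 as a double bond in the azide; in the product both are bonds of a ring. The product `C[c:3]1[n:1][n:5][n:4](-c2ccc(F)cc2)[c:7]1C(F)F` is a triazole, a five-membered ring of three nitrogens and two carbons. In it, the aryl-bearing N4 and the difluoromethyl-bearing C7 are neighbours, and the methyl-bearing C3 is the neighbour of N1, which carries no substituent.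

On geometries from B3LYP-D3(BJ)/def2-SVP throughout: electronic energies in the gas phase, with barriers from the complex of the two partners. This step's barrier reads 20.8 kcal/mol at B3LYP-D3(BJ)/def2-SVP and 24.4 kcal/mol at ωB97M-V/def2-TZVP, a move by +3.6 kcal/mol. Eight of ten of the 93 steps of its class computed alike show a move between +3.0 kcal/mol and +5.0 kcal/mol, with a median of +3.9 kcal/mol: this step lies inside that span. Take what B3LYP-D3(BJ)/def2-SVP gives for the barrier of a next step computed alike, add the class's median, and the result estimates the ωB97M-V/def2-TZVP barrier within an allowance of 1.1 kcal/mol: it held in eight of ten or more of these steps. If nothing is added, this step's barrier at B3LYP-D3(BJ)/def2-SVP is 3.6 kcal/mol off the one at ωB97M-V/def2-TZVP; the median puts the sum at 24.7 kcal/mol, a distance of 0.3 kcal/mol: within the allowance. This step is not among the 93 steps counted.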